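Two bonds have to form and one has to break in `COc1ccc(C[C:8]#[CH:9])cc1.C[S:1][OH:6]>>COc1ccc(C[C:8](=[CH2:9])[S@@:1](C)=[O:6])cc1`: O6-H6 breaks, C9-H6 forms and C8-S1 forms. The same two molecules, `C#CCc1ccc(OC)cc1` and `CSO`, can also go as `COc1ccc(C[C:8]#[CH:9])cc1.C[S:1][OH:6]>>COc1ccc(C/[CH:8]=[CH:9]/[S@:1](C)=[O:6])cc1`, where O6-H6 breaks again but C8-H6 forms and C9-S1 forms. What do the drawings settle? C8 carries the methylene group that leads to the ring, and C9 carries one hydrogen. S1 carries a methyl group and O6, and H6 is bonded to O6. On either path O6 stays on S1, H6 moves to one carbon of the triple bond and S1 goes to the other. The two products are `[CH2:9]=[C:8](Cc1ccc(OC)cc1)[S@@:1](C)=[O:6]`, with S1 and the methylene group on one carbon, and `COc1ccc(C/[CH:8]=[CH:9]/[S@:1](C)=[O:6])cc1`, with S1 on the terminal carbon.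

The drawings show where the atoms end, and the road there still has to be looked at. The fork comes down to which carbon takes S1. What, then, has to be known? How long are the changing bonds at each saddle point? How far has each new bond come? How high is each barrier?

Lengths come here with a measure of how far each bond has changed, and the bond orders are of Wiberg's kind, in the IAO basis, at B3LYP-D3(BJ)/def2-SVP. Take the path that makes C8-S1. The optimised structure of its saddle point has lengths of 1.46 Å for C9-H6 and 2.37 Å for C8-S1 and 1.16 Å for O6-H6 at the transition state of the sulfur at more substituted carbon path. How far have the two new bonds come there? C9-H6 has covered 37% of the way to its product bond order, and C8-S1 has covered 46% of the way to its product bond order.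

Now the rival, which makes C9-S1. Its saddle point has lengths of 1.44 Å for C8-H6 and 2.35 Å for C9-S1 and 1.17 Å for O6-H6 at the transition state of the sulfur at less substituted carbon path. And the progress of its two new bonds? C8-H6 has covered 38% of the way to its product bond order, and C9-S1 has covered 46% of the way to its product bond order.

Geometry alone gives no height, and a sceptic wants the energies next. Here the level is ωB97M-V/def2-TZVP//B3LYP-D3(BJ)/def2-SVP in the gas phase, energies are told in electronic energy and a barrier is measured from the separated molecules, save where something else is named. How high does each saddle point stand? Setting the two computed structures side by side, from the sulfur at less substituted carbon path to the sulfur at more substituted carbon path the barrier in electronic energy above the separated molecules at ωB97M-V/def2-TZVP//B3LYP-D3(BJ)/def2-SVP in the gas phase goes down by 6.3 kcal/mol, from 16.2 kcal/mol to 9.9 kcal/mol. The verdict on the fork: the sulfur at more substituted carbon path is favoured over the sulfur at less substituted carbon path, of the paths computed.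

What goes with that gap? Each question has to be put on its own, and the answer taken for what it says. Start with the oxygen end of the hydrogen transfer: does that differ between the two saddle points? In the calculation, the two paths are about the same in the O6-H6 distance and the share of its change in bond order that O6-H6 has made, all at the transition state. Within each saddle point, how do the bond that H6 leaves and the bond that H6 enters stand to each other? At the transition state of the sulfur at more substituted carbon path, O6-H6 and C9-H6 are about equally far along, and O6-H6 and C8-H6 are about equally far along at the transition state of the sulfur at less substituted carbon path. Where on its way from reactants to product does each saddle point stand? Here the transition state is central in both paths.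

What of the products themselves? For the two sides of the reaction, the reaction energy in electronic energy between the separate, relaxed molecules of the two sides at ωB97M-V/def2-TZVP//B3LYP-D3(BJ)/def2-SVP in the gas phase on the sulfur at less substituted carbon path, -32.3 kcal/mol, and that on the sulfur at more substituted carbon path, -32.5 kcal/mol, are about the same. One check remains: what do the barriers look like at the level of the geometries? There the barrier in electronic energy above the separated molecules at B3LYP-D3(BJ)/def2-SVP in the gas phase on the sulfur at more substituted carbon path, 3.6 kcal/mol, is lower than that on the sulfur at less substituted carbon path, 9.4 kcal/mol.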